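What bonds have to be made and broken in `[CH:2]#[N+:4][CH2-:8].C[C:1]([N+](=O)[O-])=[CH2:6]>>C[C@:1]1([N+](=O)[O-])[CH2:8][N:4]=[CH:2][CH2:6]1`? As drawn, from left to right, this step is a 1,3-dipolar cycloaddition of a nitrile ylide to an alkene. Two bonds form, C2-C6 and C8-C1, and C6-C1 drops to a single bond. No bond breaks.

Now take the partners one at a time. The ylide, `[CH:2]#[N+:4][CH2-:8]`, is a chain of three heavy atoms. One end, C2, bears one hydrogen and a triple bond to the central nitrogen, N4. N4 carries a formal positive charge and a single bond to C8. The other end, C8, is a methylene carbon with a formal negative charge.

The alkene, `[CH2:6]=[C:1](C)[N+](=O)[O-]`, has two different ends. C6 is a bare methylene end, with two hydrogens and nothing else. C1 is the substituted end: it bears a methyl group and a nitro group, the nitro group drawn with its nitrogen positive and one oxygen negative.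

Which end of the ylide meets which end of the alkene? As drawn, C2 joins C6, and C8 joins C1, the carbon that holds the methyl and nitro groups.

And what is new in the product, `C[C@@:1]1([N+](=O)[O-])[CH2:6][CH:2]=[N:4][CH2:8]1`? You get a five-membered ring of C1, C8, N4, C2 and C6. The ring holds a carbon-nitrogen double bond where the ylide had its triple bond, and the two formal charges of the ylide are gone. C1 now bears the methyl group, the nitro group and two ring bonds, and it is a stereocentre.

On geometries from B3LYP-D3(BJ)/def2-SVP throughout: electronic energies in the gas phase, with barriers from the complex of the two partners. At B3LYP-D3(BJ)/def2-SVP the saddle point lies 2.8 kcal/mol below the separated molecules and above the complex to which they first bind, 6.5 kcal/mol below them: the barriers here count from that complex. One caution: in a basis of this size each partner borrows the other's basis functions once the two are close, which lowers the complex and the transition state by a few kcal/mol against the separated molecules (basis-set superposition). At B3LYP-D3(BJ)/def2-SVP this step's barrier is 3.7 kcal/mol, at ωB97M-V/def2-TZVP 5.8 kcal/mol: a move by +2.1 kcal/mol. Among the 193 steps of its class computed alike the median move is +1.3 kcal/mol; between +0.5 kcal/mol and +1.9 kcal/mol lie eight of ten: this step lies over the upper end of that span. A next step of this class computed alike: its barrier at B3LYP-D3(BJ)/def2-SVP plus the class's median, give or take 0.8 kcal/mol, is what to expect at ωB97M-V/def2-TZVP: it held in eight of ten or more of these steps. For this step the sum is 5.0 kcal/mol and the barrier at ωB97M-V/def2-TZVP 5.8 kcal/mol: 0.8 kcal/mol apart, within the allowance; that allowance is the span's longer side: a step can lie beyond the nearer end of the span and within the allowance; taken as it is, the barrier at B3LYP-D3(BJ)/def2-SVP misses that at ωB97M-V/def2-TZVP by 2.1 kcal/mol; this step is one of the 193 steps counted.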